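Bonds to track in `O=[C:4]1[CH2:3][CH:5]=[C:8](c2ccoc2)[CH2:7][O:6]1>>O=[C:4]=[O:6].c1cc([C:8]([CH:5]=[CH2:3])=[CH2:7])co1`: C3-C4 breaks and C7-O6 breaks, and no pair of atoms that starts apart ends up joined. The step drawn here, read from left to right, is a retro-hetero-Diels-Alder loss of carbon dioxide from a 3,6-dihydro-2-pyranone to a diene.

Now the reactant, atom by atom, walking round the ring. It is a six-membered ring: C4, C3, C5, C8, C7, O6, and back to C4. C4 is the carbonyl carbon of a cyclic ester: it carries the unlabelled carbonyl oxygen and is bonded to the ring oxygen O6. C3 is a methylene sitting between C4 and C5. C5 bears one hydrogen and is double-bonded to C8. C8 bears no hydrogen; its substituent is a furan ring, attached through a furan carbon that is one carbon away from the furan oxygen. C7 is a methylene sitting between C8 and O6.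

Now the changes. C4, O6 and the carbonyl oxygen leave as one molecule. O6-C4 rises to a double bond, so the former ring oxygen becomes the second oxygen of carbon dioxide. The four carbons left behind form an open chain, C3, C5, C8, C7. C3-C5 rises to a double bond. C8-C7 rises to a double bond. C5-C8 drops to a single bond, and it is now the link between the two double bonds of the diene. C3 and C7 become the two methylene ends of that diene, C5 keeps its hydrogen, and C8 keeps the furan ring, which is drawn the same on both sides of the arrow.

So the furan is the one group on the chain other than hydrogen, and it stands on an inner carbon, with C5 and C7 as its neighbours. The two bonds that break are of different kinds: C3-C4 joins carbon to carbon, and C7-O6 joins carbon to oxygen. Each of them has a methylene carbon at one end, C3 in the first case and C7 in the second.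

Counted from the minimum at the reactant end of the path, the energies are electronic, at B3LYP-D3(BJ)/def2-SVP in the gas phase; how far a bond has come is measured by the share made of its change in Wiberg bond order from end to end of the path. The step has a barrier of 41.1 kcal/mol and a reaction energy of -0.2 kcal/mol. The saddle point in numbers: C3-C4 1.79 Å (bond order 0.59) and C7-O6 2.16 Å (bond order 0.30). The 409 steps of its class, computed alike, have a median of 53% for how far the two breaking bonds have come at the saddle point, and eight of ten lie between 50% and 56%; here it is 54% on the mean: this step lies inside that span. Cut in two at their median reaction energy, -0.4 kcal/mol, these steps part so: the half with the lower reaction energies has its saddle points at a median of 53%, the other half at 54%: in this class the two halves do not part clearly; this step is of the half with the higher reaction energies. Over 87 classes computed alike the classes' saddle points lie at a median of 27% in the most downhill third of the classes, by their median reaction energies (-107.9 kcal/mol to -31.5 kcal/mol), of 39% in the middle third and of 51% in the third at the uphill end (-9.5 kcal/mol to +39.7 kcal/mol); this step's class, at -0.4 kcal/mol, stands in the last third; for related steps textbooks know this direction, the more downhill the earlier the saddle point, as the Hammond postulate. Over the steps of this step's class the bond in C3-C4's place is the further along at the saddle point in 0 of every 100, the one in C7-O6's place in 100; in 0 the two are level or no call can be made; in this step C7-O6 is the further along.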